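`Brc1ccc([C:7]([C:6]2=[C:2]([CH3:8])CCC2)=[O:9])cc1`

Here is the step, and two bonds carry the story, H8-C8 and H8-O9: `Brc1ccc([C:7]([C:6]2=[C:2]([CH3:8])CCC2)=[O:9])cc1>>Brc1ccc(/[C:7](=[C:6]2\CCC[C:2]2=[CH2:8])[OH:9])cc1`. H8-C8 breaks at the methyl carbon C8 and H8-O9 forms at the carbonyl oxygen O9, so the hydrogen H8 passes from carbon to oxygen. What happens to the atoms in between? Trace the chain C8, C2, C6, C7, O9 in the drawing. C8-C2 rises to a double bond, C2-C6 drops to a single bond, C6-C7 rises to a double bond, and C7-O9 drops to a single bond.

As drawn, from left to right, this step is a [1,5] sigmatropic shift of hydrogen from a methyl group, cis to the carbonyl group, to the oxygen of an enone or enal, giving a dienol.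

So, class, how high is the barrier of this step? Which kind of energy do you quote, and from which point do you start counting? Does the number move when you change either choice?

Let us fix a home base: here the level is ωB97M-V/def2-TZVP//B3LYP-D3(BJ)/def2-SVP in the gas phase, energies are told in electronic energy and a barrier is measured from the reactant at its lowest located minimum, save where something else is named. In the calculation, the saddle point stands at a barrier of 31.9 kcal/mol above the reactant at its lowest located minimum, in electronic energy at ωB97M-V/def2-TZVP//B3LYP-D3(BJ)/def2-SVP in the gas phase.

What happens once you let the molecule vibrate? Put in the zero-point energy and you reach a barrier of 29.1 kcal/mol above the reactant at its lowest located minimum, in electronic energy with zero-point energy at ωB97M-V/def2-TZVP//B3LYP-D3(BJ)/def2-SVP in the gas phase. Go on to enthalpy, and the calculation places the saddle point at a barrier of 28.4 kcal/mol above the reactant at its lowest located minimum, in enthalpy at ωB97M-V/def2-TZVP//B3LYP-D3(BJ)/def2-SVP in the gas phase.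

Now for the quantity that enters a rate expression. The free energy of activation is the difference in Gibbs free energy between the transition state and the starting point of the count. For this step you get a barrier of 30.1 kcal/mol above the reactant at its lowest located minimum, in free energy (harmonic, 1 atm) at ωB97M-V/def2-TZVP//B3LYP-D3(BJ)/def2-SVP in the gas phase. And the low modes? Handled after Grimme, they give a barrier of 29.8 kcal/mol above the reactant at its lowest located minimum, in free energy (low modes after Grimme, 1 atm) at ωB97M-V/def2-TZVP//B3LYP-D3(BJ)/def2-SVP in the gas phase. What about the standard state? Change it, and the two entries become a barrier of 30.1 kcal/mol above the reactant at its lowest located minimum, in free energy (harmonic, 1 M) at ωB97M-V/def2-TZVP//B3LYP-D3(BJ)/def2-SVP in the gas phase and a barrier of 29.8 kcal/mol above the reactant at its lowest located minimum, in free energy (low modes after Grimme, 1 M) at ωB97M-V/def2-TZVP//B3LYP-D3(BJ)/def2-SVP in the gas phase.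

From where is all this counted? There is one molecule here, so you have no pair of partners to separate. Up to now the zero has been the reactant at its lowest located minimum. The minimum at the reactant end of the path is a starting point of its own, and from it you have a barrier of 30.6 kcal/mol above the minimum at the reactant end of the path, in electronic energy at ωB97M-V/def2-TZVP//B3LYP-D3(BJ)/def2-SVP in the gas phase.

Where does the step lead? It leads to the dienol `C=C1CCC/C1=C(/O)c1ccc(Br)cc1`. The step has a reaction energy that comes to 11.7 kcal/mol between the minima at the two ends of the path, in electronic energy at ωB97M-V/def2-TZVP//B3LYP-D3(BJ)/def2-SVP in the gas phase. It shows a reaction energy that comes to 11.3 kcal/mol between the minima at the two ends of the path, in electronic energy at B3LYP-D3(BJ)/def2-SVP in the gas phase.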